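Let me take the drawing as it stands: `COC(=O)C[N+:1](=[CH2:4])[O-:3].c1csc([C:8]#[CH:9])c1>>COC(=O)C[N:1]1[CH2:4][C:8](c2cccs2)=[CH:9][O:3]1`. The forecaster thought at once of a three-atom dipole running from C4 through N1 to O3 that would add across the triple bond. As drawn, from left to right, this step is a 1,3-dipolar cycloaddition of a nitrone to an alkyne. Partner A is `[CH2:4]=[N+:1]([O-:3])CC(=O)OC`, which bears N1, O3 and C4, and partner B is `[CH:9]#[C:8]c1cccs1`, which bears C8 and C9.

I read the drawing before anything else. C4 is the methylene end of the nitrone. N1 carries the positive formal charge and O3 the negative one. The ester group hangs on the carbon attached to N1. C9 is the terminal alkyne carbon and bears one hydrogen. C8 bears the thienyl ring. C4-C8 forms and O3-C9 forms. C4-N1 drops to a single bond. The product ring has five atoms: N1, C4, C8, C9 and O3. Its double bond stands between C8 and C9.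

Now I follow the forecaster. It reasoned that the ester group would drain density from the nitrone and leave O3 the nucleophilic end. It reasoned that the thienyl ring should accommodate whatever develops at C8, so the oxygen should reach for C9. The forecaster expected both forming bonds to be still long at the transition state, with O3-C9 the shorter of the two. It argued that trading a triple bond and a carbon-nitrogen double bond for two strong sigma bonds and a ring should release much energy, so the transition state should sit early. The forecaster judged the alkyne unactivated and the nitrone only mildly polarized. It concluded that the orbital match should be weak, and it inferred its barrier above the complex of the two partners from that.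

I turn to the calculation. The optimised transition state carries a single imaginary frequency of 404i cm-1. The path has a single stage.

I settle the carbon-carbon bond now. The calculation has a C4-C8 distance of 2.29 Å at the transition state. The forecast of 2.30 Å for C4-C8 turned out 0.01 Å too long, which counts as a hit. The ring closes on this side with a C4-C8 distance of 1.52 Å at the product end of the path.

Next, the oxygen-carbon bond. The optimised structure has an O3-C9 distance of 2.04 Å at the transition state. The forecast of 2.18 Å for O3-C9 turned out 0.14 Å too long, which counts as a hit. The ring closes on this side with an O3-C9 distance of 1.36 Å at the product end of the path.

I look at the motion across the saddle point. In that motion, C4-C8 makes up 58% of the stretching of the two forming bonds in the imaginary mode, and O3-C9 makes up 42% of the stretching of the two forming bonds in the imaginary mode.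

I need a yardstick now. By bond order is meant the Wiberg bond order in the IAO basis, by charge the IAO charge, at B3LYP-D3(BJ)/def2-SVP. How far have the bonds come? The new bonds stand at a C4-C8 bond order of 0.29 at the transition state and an O3-C9 bond order of 0.34. The old bonds stand at a C4-N1 bond order of 1.42, a C8-C9 bond order of 2.40 and an N1-O3 bond order of 1.22. Along the path C4-C8 and O3-C9 change together. C4-C8 has covered 30% of the way to its product bond order at the transition state. O3-C9 has covered 31% of the way to its product bond order. The two forming bonds have made 30% of their change in bond order on average. The blind forecast that the transition state would be early holds: the transition state is early.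

Now the cost. The level is B3LYP-D3(BJ)/def2-TZVP//B3LYP-D3(BJ)/def2-SVP in the gas phase, the energies are given in free energy (harmonic, 1 M) and a barrier is counted from the complex of the two partners, unless something else is named. I split the climb into what each partner pays and what the pair gets back. The electronic distortion energy of partner A at B3LYP-D3(BJ)/def2-SVP in the gas phase, 12.6 kcal/mol, is larger than that of partner B, 10.6 kcal/mol. The 12.6 kcal/mol of electronic energy to distort partner A, the 10.6 kcal/mol of electronic energy to distort partner B and the electronic interaction energy of -18.6 kcal/mol between them add up to the barrier of 4.6 kcal/mol in electronic energy above the separated molecules at B3LYP-D3(BJ)/def2-SVP in the gas phase.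

I take the whole path next. Its two ends are separated by a reaction energy of -33.2 kcal/mol between the minima at the two ends of the path, in free energy (harmonic, 1 M) at B3LYP-D3(BJ)/def2-TZVP//B3LYP-D3(BJ)/def2-SVP in the gas phase.

One height remains. The step comes out with a barrier of 19.3 kcal/mol above the complex of the two partners, in free energy (harmonic, 1 M) at B3LYP-D3(BJ)/def2-TZVP//B3LYP-D3(BJ)/def2-SVP in the gas phase. The blind forecast of 16.0 kcal/mol for the barrier in free energy (harmonic, 1 M) above the complex of the two partners at B3LYP-D3(BJ)/def2-TZVP//B3LYP-D3(BJ)/def2-SVP in the gas phase turned out 3.3 kcal/mol too low.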